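`C[C@H:5]([CH2:2]CC(F)F)[N+:9](C)(C)[O-:7]`

A: Start at N9. It carries two methyl groups and a formal positive charge, and it is bonded to O7, which bears a formal negative charge. N9 is also bonded to C5, a stereocentre as drawn that holds a methyl group and one hydrogen. Next to C5 stands C2, which holds H2, one further hydrogen and a two-carbon chain whose end carbon bears two fluorine atoms.

B: So O7 and H2 are the atoms to watch. What does the step look like as drawn?

A: The step runs `C[C@H:5]([CH2:2]CC(F)F)[N+:9](C)(C)[O-:7]>>C/[CH:5]=[CH:2]\CC(F)F.C[N:9](C)[OH:7]`.

B: Which bonds change?

A: H2-O7 forms, H2-C2 breaks and C5-N9 breaks. C2-C5 rises to a double bond. The two products are `C/C=C\CC(F)F` and `C[N:9](C)[OH:7]`. N9 keeps both methyl groups, and the formal charges on N9 and O7 are gone in the products.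

A: The step drawn here, read from left to right, is a Cope elimination.

B: How high is the barrier, what is the reaction energy, and how far do those numbers differ from one level to another?

A: The saddle point and the minima on both sides were optimised at B3LYP-D3(BJ)/def2-SVP, and each other level is a single point on those geometries. The level is B3LYP-D3(BJ)/def2-SVP in the gas phase, the energies are given in electronic energy and a barrier is counted from the reactant at its lowest located minimum, unless something else is named. For this step the calculation finds a 19.2 kcal/mol barrier at B3LYP-D3(BJ)/def2-SVP in the gas phase, in electronic energy, above the reactant at its lowest located minimum. The reaction as a whole has a 7.7 kcal/mol reaction energy at B3LYP-D3(BJ)/def2-SVP in the gas phase, in electronic energy, between the separate, relaxed molecules of the two sides.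

B: Keep those structures and turn to PBE0-D3(BJ)/def2-TZVP. What comes out there?

A: That single point yields a 22.6 kcal/mol barrier at PBE0-D3(BJ)/def2-TZVP//B3LYP-D3(BJ)/def2-SVP in the gas phase, in electronic energy, above the reactant at its lowest located minimum. For the reaction it has a 7.8 kcal/mol reaction energy at PBE0-D3(BJ)/def2-TZVP//B3LYP-D3(BJ)/def2-SVP in the gas phase, in electronic energy, between the separate, relaxed molecules of the two sides. In electronic energy in the gas phase, the change from B3LYP-D3(BJ)/def2-SVP to PBE0-D3(BJ)/def2-TZVP//B3LYP-D3(BJ)/def2-SVP raises the barrier, counted from the reactant at its lowest located minimum, by 3.4 kcal/mol.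

B: Now another functional with another basis set, M06-2X/6-31G(d). What stands there?

A: The saddle point carries a 29.6 kcal/mol barrier at M06-2X/6-31G(d)//B3LYP-D3(BJ)/def2-SVP in the gas phase, in electronic energy, above the reactant at its lowest located minimum. The two sides of the step are separated by a 13.3 kcal/mol reaction energy at M06-2X/6-31G(d)//B3LYP-D3(BJ)/def2-SVP in the gas phase, in electronic energy, between the separate, relaxed molecules of the two sides. In electronic energy in the gas phase, the change from B3LYP-D3(BJ)/def2-SVP to M06-2X/6-31G(d)//B3LYP-D3(BJ)/def2-SVP raises the barrier, counted from the reactant at its lowest located minimum, by 10.4 kcal/mol.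

B: That leaves ωB97X-D/6-311+G(d,p). What are its two numbers, and what is its shift?

A: The computed saddle point stands at a 27.0 kcal/mol barrier at ωB97X-D/6-311+G(d,p)//B3LYP-D3(BJ)/def2-SVP in the gas phase, in electronic energy, above the reactant at its lowest located minimum. The reaction comes to an 8.4 kcal/mol reaction energy at ωB97X-D/6-311+G(d,p)//B3LYP-D3(BJ)/def2-SVP in the gas phase, in electronic energy, between the separate, relaxed molecules of the two sides. In electronic energy in the gas phase, the change from B3LYP-D3(BJ)/def2-SVP to ωB97X-D/6-311+G(d,p)//B3LYP-D3(BJ)/def2-SVP raises the barrier, counted from the reactant at its lowest located minimum, by 7.8 kcal/mol.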